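A: Start with the bonds. In `C[N+:1](C)([O-:8])[CH2:6][CH2:9]C(F)(F)F` the oxide oxygen O8 sits on N1, and N1 carries the methylene C6. Next to C6 is C9, which bears H9 and the trifluoromethyl group. H9-O8 forms, H9-C9 breaks, C6-N1 breaks.

B: And C9-C6?

A: C9-C6 rises to a double bond. The products are the hydroxylamine `CN(C)O` and the alkene `C=CC(F)(F)F`.

B: So one molecule splits into two, and everything happens in the same step. Where do the geometries come from?

A: The saddle point and the minima on both sides of it were optimised once; every other level is a single point on those structures. As for the convention, the level is B3LYP-D3(BJ)/def2-SVP in the gas phase and the energies are given in electronic energy, unless something else is named; a barrier is counted from the reactant at its lowest located minimum.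

B: Then my questions. How high is the barrier at the geometry's own level? What do the other levels make of the same saddle point? And what does the splitting cost?

A: For the elimination the calculation finds a barrier in electronic energy above the reactant at its lowest located minimum at B3LYP-D3(BJ)/def2-SVP in the gas phase that comes to 14.6 kcal/mol.

B: Same functional name, the other basis set?

A: That single point yields a barrier in electronic energy above the reactant at its lowest located minimum at B3LYP-D3(BJ)/6-31G(d)//B3LYP-D3(BJ)/def2-SVP in the gas phase that comes to 18.3 kcal/mol.

B: Go on through the remaining names.

A: Next comes a barrier in electronic energy above the reactant at its lowest located minimum at PBE0-D3(BJ)/def2-SVP//B3LYP-D3(BJ)/def2-SVP in the gas phase that comes to 14.8 kcal/mol. After it stands a barrier in electronic energy above the reactant at its lowest located minimum at M06-2X/def2-TZVP//B3LYP-D3(BJ)/def2-SVP in the gas phase that comes to 21.7 kcal/mol.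

B: Two are left.

A: One of them has a barrier in electronic energy above the reactant at its lowest located minimum at ωB97X-D/6-311+G(d,p)//B3LYP-D3(BJ)/def2-SVP in the gas phase that comes to 20.9 kcal/mol. The other has a barrier in electronic energy above the reactant at its lowest located minimum at ωB97X-D/def2-TZVP//B3LYP-D3(BJ)/def2-SVP in the gas phase that comes to 21.3 kcal/mol.

B: Now the reaction energies, same sequence.

A: The optimisation level has a 10.2 kcal/mol reaction energy in electronic energy between the separate, relaxed molecules of the two sides at B3LYP-D3(BJ)/def2-SVP in the gas phase, and its partner has a 13.3 kcal/mol reaction energy in electronic energy between the separate, relaxed molecules of the two sides at B3LYP-D3(BJ)/6-31G(d)//B3LYP-D3(BJ)/def2-SVP in the gas phase. Then come a 14.2 kcal/mol reaction energy in electronic energy between the separate, relaxed molecules of the two sides at PBE0-D3(BJ)/def2-SVP//B3LYP-D3(BJ)/def2-SVP in the gas phase and an 11.0 kcal/mol reaction energy in electronic energy between the separate, relaxed molecules of the two sides at M06-2X/def2-TZVP//B3LYP-D3(BJ)/def2-SVP in the gas phase. The final pair is an 11.3 kcal/mol reaction energy in electronic energy between the separate, relaxed molecules of the two sides at ωB97X-D/6-311+G(d,p)//B3LYP-D3(BJ)/def2-SVP in the gas phase and a 10.7 kcal/mol reaction energy in electronic energy between the separate, relaxed molecules of the two sides at ωB97X-D/def2-TZVP//B3LYP-D3(BJ)/def2-SVP in the gas phase.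

B: Back to the barrier. How far does each single point stand from the optimisation level?

A: Set against B3LYP-D3(BJ)/def2-SVP, B3LYP-D3(BJ)/6-31G(d)//B3LYP-D3(BJ)/def2-SVP raises the barrier, counted from the reactant at its lowest located minimum, by 3.7 kcal/mol, both in electronic energy in the gas phase.

B: And the next?

A: Set against B3LYP-D3(BJ)/def2-SVP, PBE0-D3(BJ)/def2-SVP//B3LYP-D3(BJ)/def2-SVP moves the barrier, counted from the reactant at its lowest located minimum, by 0.2 kcal/mol, which counts as about the same, both in electronic energy in the gas phase. Set against B3LYP-D3(BJ)/def2-SVP, M06-2X/def2-TZVP//B3LYP-D3(BJ)/def2-SVP raises the barrier, counted from the reactant at its lowest located minimum, by 7.1 kcal/mol, both in electronic energy in the gas phase.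

B: The remaining pair?

A: Set against B3LYP-D3(BJ)/def2-SVP, ωB97X-D/6-311+G(d,p)//B3LYP-D3(BJ)/def2-SVP raises the barrier, counted from the reactant at its lowest located minimum, by 6.3 kcal/mol, both in electronic energy in the gas phase. Set against B3LYP-D3(BJ)/def2-SVP, ωB97X-D/def2-TZVP//B3LYP-D3(BJ)/def2-SVP raises the barrier, counted from the reactant at its lowest located minimum, by 6.6 kcal/mol, both in electronic energy in the gas phase.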